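`[BH3-:9][NH3+:5].C1COC([C:8](C2CC2)=[O:6])O1`

Here is the single change: the group on C8 is a 1,3-dioxolan-2-yl ring in one ketone and a 2-pyridyl ring in the other. You start from this reaction: `[BH3-:9][NH3+:5].C1COC([C:8](C2CC2)=[O:6])O1>>[BH2:9][NH2:5].C1COC([C@@H:8](C2CC2)[OH:6])O1`. The second ketone is `O=C(c1ccccn1)C1CC1`, and it meets the same partner, `[BH3-][NH3+]`.

Where does the group sit? It sits on C8, the carbonyl carbon, an atom that gains a bond. H9 passes from B9 to C8, and H5 passes from N5 to O6. So two bonds form, H9-C8 and H5-O6, and two break, B9-H9 and H5-N5.

What does swapping the group do to the barrier? And what does it do to each of these four bonds at the transition state? For the energies, you need the convention: barriers are counted from the separated molecules; unless something else is named they are given in electronic energy, in the gas phase, at ωB97M-V/def2-TZVP//B3LYP-D3(BJ)/def2-SVP. For this swap, from the 1,3-dioxolan-2-yl member to the 2-pyridyl member the barrier in electronic energy above the separated molecules at ωB97M-V/def2-TZVP//B3LYP-D3(BJ)/def2-SVP in the gas phase goes up by 5.3 kcal/mol, from 3.2 kcal/mol to 8.5 kcal/mol.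

Now look at each transition state. You need one definition here: by bond order is meant the Wiberg bond order in the IAO basis, at B3LYP-D3(BJ)/def2-SVP. Begin at C8, where the group sits, and take the hydrogen H9 on its way from B9. B9-H9 and H9-C8 are about equally far along at the transition state of the 1,3-dioxolan-2-yl member, and at the transition state of the 2-pyridyl member, B9-H9 and H9-C8 are about equally far along. Then take H5 on its way from N5 to O6. H5-O6 and H5-N5 are about equally far along at the transition state of the 1,3-dioxolan-2-yl member, and H5-O6 and H5-N5 are about equally far along at the transition state of the 2-pyridyl member. Can you compare the two hydrogens? For one member the calculation can: at the transition state of the 2-pyridyl member, H5-N5 is less advanced than B9-H9.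

How long are these bonds? The optimised structure of the first member has 1.36 Å for H5-O6 and 1.38 Å for H9-C8 and 1.15 Å for H5-N5 and 1.37 Å for B9-H9 at the transition state of the 1,3-dioxolan-2-yl member. The second member shows 1.33 Å for H5-O6 and 1.40 Å for H9-C8 and 1.17 Å for H5-N5 and 1.36 Å for B9-H9 at the transition state of the 2-pyridyl member. Side by side, the two members are about the same in the H9-C8 distance, the H5-N5 distance, the B9-H9 distance, the share of its change in bond order that H5-O6 has made, the share of its change in bond order that H9-C8 has made, the share of its change in bond order that H5-N5 has made and the share of its change in bond order that B9-H9 has made, all at the transition state. One distance is missing from that comparison, the forming one on O6. The two structures have H5-O6 measuring 1.36 Å at the transition state of the 1,3-dioxolan-2-yl member and H5-O6 measuring 1.33 Å at the transition state of the 2-pyridyl member.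

Where does the step end? Each ketone ends as its alcohol, beside `BN`. The reaction energy in electronic energy between the separate, relaxed molecules of the two sides at ωB97M-V/def2-TZVP//B3LYP-D3(BJ)/def2-SVP in the gas phase for the 2-pyridyl member, -18.0 kcal/mol, is higher than that for the 1,3-dioxolan-2-yl member, -22.8 kcal/mol.

Now take the barriers once more, with the energies from the level of the geometries. The barrier in electronic energy above the separated molecules at B3LYP-D3(BJ)/def2-SVP in the gas phase for the 1,3-dioxolan-2-yl member, -3.6 kcal/mol, is lower than that for the 2-pyridyl member, 3.2 kcal/mol.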